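Notes to self, on what "the barrier" means for one saddle point. Start with the drawing. In `COC(=O)[C:5]#[N+:2][N-:7]C` the methyl ester group sits on C5, a methyl group sits on N7, and N2 stands between them, joined to C5 by a triple bond. As drawn, N2 carries the positive formal charge and N7 the negative one. In `c1ccc([N:6]=[C:1]=[S:8])cc1` the central atom is C1, with double bonds to S8 and to N6, and the phenyl ring hangs on N6.

The whole step as drawn: `COC(=O)[C:5]#[N+:2][N-:7]C.c1ccc([N:6]=[C:1]=[S:8])cc1>>COC(=O)[c:5]1[n:2][n:7](C)/[c:1](=[N:6]/c2ccccc2)[s:8]1`

As drawn, from left to right, this step is a 1,3-dipolar cycloaddition of a nitrile imine to an isothiocyanate.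

Reading the drawing: two bonds form, C5-S8 and N7-C1. The product ring holds C5, N2, N7, C1 and S8, while N6 and its phenyl ring stay outside it. S8-C1 drops to a single bond, and C5-N2 drops from a triple to a double bond. The ester group, the methyl group and the phenyl ring all keep their places on C5, N7 and N6.

What is open? How high is the barrier, from which starting point is it counted, and how far does the number move when the geometries stay put and the energy comes from another level?

First, the convention for these notes: barriers are counted from the separated molecules; unless something else is named they are given in electronic energy, in the gas phase, at ωB97M-V/def2-TZVP//B3LYP-D3(BJ)/def2-SVP. The step has a 10.6 kcal/mol barrier at ωB97M-V/def2-TZVP//B3LYP-D3(BJ)/def2-SVP in the gas phase, in electronic energy, above the separated molecules.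

The minimum at the reactant end of the path is the complex of the two partners, and that gives a second place to start the count. Same saddle point, new zero: the step has an 18.3 kcal/mol barrier at ωB97M-V/def2-TZVP//B3LYP-D3(BJ)/def2-SVP in the gas phase, in electronic energy, above the complex of the two partners.

And how far apart do the two zeros lie on the level that supplied the geometries? Counted from the complex of the two partners the barrier in electronic energy at B3LYP-D3(BJ)/def2-SVP in the gas phase is 11.0 kcal/mol higher than counted from the separated molecules. One caution: in a basis of this size each partner borrows the other's basis functions once the two are close, which lowers the complex and the transition state by a few kcal/mol against the separated molecules (basis-set superposition).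

Now keep the structures and swap the energy method. What comes out at each level? With the saddle point and the minima on both sides kept as optimised at B3LYP-D3(BJ)/def2-SVP, the barrier in electronic energy above the separated molecules in the gas phase comes to 6.5 kcal/mol at B3LYP-D3(BJ)/def2-SVP, 6.5 kcal/mol at B3LYP-D3(BJ)/6-31G(d), 10.1 kcal/mol at M06-2X/6-31G(d), 13.3 kcal/mol at M06-2X/def2-TZVP and 10.6 kcal/mol at ωB97M-V/def2-TZVP.

Each shift below has the level of the geometries as its reference. To begin with, in electronic energy in the gas phase, the change from B3LYP-D3(BJ)/def2-SVP to B3LYP-D3(BJ)/6-31G(d)//B3LYP-D3(BJ)/def2-SVP moves the barrier, counted from the separated molecules, by 0.0 kcal/mol, which counts as about the same. Next, in electronic energy in the gas phase, the change from B3LYP-D3(BJ)/def2-SVP to M06-2X/6-31G(d)//B3LYP-D3(BJ)/def2-SVP raises the barrier, counted from the separated molecules, by 3.6 kcal/mol. Then, in electronic energy in the gas phase, the change from B3LYP-D3(BJ)/def2-SVP to M06-2X/def2-TZVP//B3LYP-D3(BJ)/def2-SVP raises the barrier, counted from the separated molecules, by 6.8 kcal/mol.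

Where does the step lead? The path has a -49.5 kcal/mol reaction energy at B3LYP-D3(BJ)/def2-SVP in the gas phase, in electronic energy, between the minima at the two ends of the path. The calculation also gives a -58.8 kcal/mol reaction energy at ωB97M-V/def2-TZVP//B3LYP-D3(BJ)/def2-SVP in the gas phase, in electronic energy, between the minima at the two ends of the path.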